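The bonds to be made and broken are all bonds of the four-membered ring in the reactant, as `O=[C:4]1[CH:8]=[C:9](c2cccnc2)[C@H:5]1Cl>>O=[C:4]=[CH:8]/[C:9](c1cccnc1)=[CH:5]/Cl` shows: C4-C5, C4-C8, C9-C5 and C8-C9. The reactant is a cyclobutenone. C4 carries the carbonyl oxygen, C8 bears one hydrogen and is doubly bonded to C9, and C9 carries a six-membered ring that holds one nitrogen. C5 bears one hydrogen and the chlorine and is singly bonded to both C9 and C4. That six-membered ring is joined to C9 through its carbon meta to the nitrogen, and none of its own bonds is among those that change.

Reading across the arrow, C4-C5 breaks, and no pair of atoms that was unbonded in the reactant becomes bonded, so the four-membered ring opens into a chain. C4-C8 rises to a double bond, and C4 becomes the middle carbon of a ketene, doubly bonded to both the oxygen and C8. C9-C5 rises to a double bond, and C8-C9 drops to a single bond. The product is a vinylketene whose chain runs from the oxygen through C4, C8, C9 and C5 to the chlorine, with the six-membered ring still on C9. Counted in electron pairs, two pairs are redistributed: the pair of C4-C5 and the second pair of C8-C9 become the second pairs of C4-C8 and C9-C5. C5 is a stereocentre in the reactant, and in the product it is a doubly bonded carbon, so that stereocentre is gone. All of this happens in the one step as drawn, between two minima and across one saddle point. How high does that saddle point stand?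

No structure was relaxed in a solvent: each number there rests on single points at the gas-phase geometries and is set against the gas phase; energies are electronic, at B3LYP-D3(BJ)/def2-SVP, the barrier counted from the minimum at the reactant end of the path; 0.5 kcal/mol or less counts as about the same. The computed ring opening has a barrier of 23.2 kcal/mol in the gas phase. For acetonitrile, the conductor-like model raises the barrier by 2.1 kcal/mol; SMD raises it by 2.7 kcal/mol. For toluene, the conductor-like model raises the barrier by 1.1 kcal/mol; SMD raises it by 1.7 kcal/mol. Acetonitrile leaves the barrier 1.0 kcal/mol above where toluene leaves it, both in the conductor-like model. Charges are IAO charges. The labelled atoms are the carbons C4, C8, C9 and C5 of the drawn ring, and the bonds that change at them are C4-C5, C4-C8, C9-C5 and C8-C9. The labelled atoms bear 0.21 e more charge, whatever its sign, at the transition state than at the reactant end of the path. Of every 100 steps computed alike whose labelled atoms bear over 0.10 e more charge, signs aside, at the transition state, acetonitrile in the conductor-like model lowers the barrier in 64, leaves it about the same in 20 and raises it in 16: this step is one of the 16 with the higher barrier; in SMD acetonitrile raises this step's barrier.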